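`C[CH-:1]/[NH+:6]=[CH:2]\N.[CH4:3]`

Student: When methane adds across this ylide, what happens to the bonds on the way from one side to the other, and where is the top of the hill?

Let us begin with the bonds. C1-C3 forms and C2-H3 forms, while C3-H3 breaks. The partners are `C[CH-:1]/[NH+:6]=[CH:2]\N` and methane, `[CH4:3]`, and what comes out is `C[CH:1]([NH:6][CH2:2]N)[CH3:3]`. In the first molecule, C1 carries the formal negative charge and a methyl group. N6, next to it, carries the formal positive charge and is drawn with a double bond to C2. C2 in turn bears an amino group. Methane gives up one hydrogen, H3, to C2 and hands the remaining methyl carbon, C3, to C1. In the product N6 is a neutral amine nitrogen that links C1 and C2 by single bonds, and both formal charges are gone.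

That leaves several things open, and I will put them as questions. Where along the path does the transition state lie? Do the bonds change in one go or in separate episodes? At the top, which of the two new bonds has come further? How high is the climb?

Two conventions are needed for what comes next. On the bookkeeping of bonds, bond orders are Wiberg bond orders in the IAO basis. On the energies, energies are given in electronic energy at B3LYP-D3(BJ)/def2-SVP in the gas phase, unless something else is named, and a barrier is counted from the complex of the two partners.

Take the shape of the path to start with: along the path the bonds change in one stage. As for the location of the top, the transition state lies at 37% of the stretch of the path in which the bonds change, and judged by how far the bond changes have come, the transition state is central.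

Now look at the molecule at that very place. The thing to watch is H3, which sits between the carbon it is leaving and the carbon it is going to, and beside it the distance from C3 to C1. In the calculation, at 37% of the stretch of the path in which the bonds change the electronic energy at B3LYP-D3(BJ)/def2-SVP in the gas phase is 32.7 kcal/mol above the complex of the two partners, with C1-C3 at 2.55 Å (bond order 0.33), C2-H3 at 1.32 Å (0.55), C3-H3 at 1.51 Å (0.41). On the two new bonds, C2-H3 is further along than C1-C3 at the transition state.

How high is the climb, then? The path's own level yields a barrier in electronic energy above the complex of the two partners at B3LYP-D3(BJ)/def2-SVP in the gas phase that comes to 32.7 kcal/mol. A single-point energy on the same geometry returns a barrier in electronic energy above the complex of the two partners at ωB97M-V/def2-TZVP//B3LYP-D3(BJ)/def2-SVP in the gas phase that comes to 32.4 kcal/mol.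

You can also ask where each bond passes the midpoint of its own change. For the hydrogen's old bond, C3-H3 reaches half of its change at 35% of the stretch of the path in which the bonds change. For its new bond, C2-H3 reaches half of its change at 35% of that stretch. For the carbon-carbon bond, C1-C3 reaches half of its change at 47% of that stretch.

Finally, move on to the product end of the stretch. Look there at how close C3 has come to C1, and at where H3 now stands relative to its two carbons. Near that end, at 96% of the stretch of the path in which the bonds change the electronic energy at B3LYP-D3(BJ)/def2-SVP in the gas phase is 3.8 kcal/mol below the complex of the two partners, with C1-C3 at 2.03 Å (bond order 0.85), C2-H3 at 1.10 Å (0.93), C3-H3 at 2.27 Å (0.02).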